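`Clc1ccccc1[N:1]=[N+:3]=[N-:4].C1C[CH:9]=[CH:8]O1`

How far does the barrier of this cycloaddition move when the group on N1 is changed, and what else moves with it?

The one position that varies is the group on N1, the azide nitrogen that carries a substituent, and seven groups are tried there: 2-chlorophenyl, 3-chlorophenyl, methylsulfonyl, pentafluorophenyl, 4-chlorophenyl, 4-cyanophenyl and 3-cyanophenyl. Let us draw one member before anything else, the 2-chlorophenyl one: `Clc1ccccc1[N:1]=[N+:3]=[N-:4].C1C[CH:9]=[CH:8]O1>>Clc1ccccc1[N:1]1[N:3]=[N:4][C@H:8]2OCC[C@@H:9]12`. Every member has this shape, with its own group on N1. The partner in all seven is `[CH:9]1=[CH:8]OCC1`, a ring of five atoms with one oxygen and one carbon-carbon double bond. C8 is the doubly bonded carbon attached to the oxygen, and C9 is the other one.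

Now read the drawing. N1, N3 and N4 are three nitrogens in a row, with N3 in the middle. Two bonds form in the same step, N1-C9 and N4-C8, and the reacting atoms N1, N3, N4, C8 and C9 make up a ring of five atoms at the transition state. N1-N3 drops to a single bond, and C9-C8 drops to a single bond.

Where does the difference between the members sit? The varied group is attached directly to N1, one of the two atoms of the azide that take up a new bond. N4 stands two bonds away from N1 along the nitrogen chain.

The members fall into two groups by the atom attached to N1. In one member, `CS(=O)(=O)[N:1]=[N+:3]=[N-:4]`, N1 is bonded to a sulfur that carries two oxygens and a methyl group. In the other six, N1 is bonded to a carbon of a benzene ring. Among those six, look at where the ring's substituents stand. In 2-chlorophenyl the chlorine sits on the ring carbon next to the one bearing N1. In 3-chlorophenyl and 3-cyanophenyl, one ring carbon lies between the substituent and that carbon. In 4-chlorophenyl and 4-cyanophenyl, the substituent stands directly across the ring from it. The pentafluorophenyl member, `[N-]=[N+]=Nc1c(F)c(F)c(F)c(F)c1F`, has fluorine on all five remaining ring carbons.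

So two questions are open: how high is the barrier for each group, and which other quantity changes from member to member?

For the heights we need a footing: here the level is ωB97M-V/def2-TZVP//B3LYP-D3(BJ)/def2-SVP in the gas phase, energies are told in electronic energy and a barrier is measured from the separated molecules, save where something else is named. Begin with chlorine in two places on the ring: the barrier in electronic energy above the separated molecules at ωB97M-V/def2-TZVP//B3LYP-D3(BJ)/def2-SVP in the gas phase for the 3-chlorophenyl member, 19.7 kcal/mol, is higher than that for the 2-chlorophenyl member, 18.3 kcal/mol. Now put the sulfur-bound group beside the fluorinated ring: the barrier in electronic energy above the separated molecules at ωB97M-V/def2-TZVP//B3LYP-D3(BJ)/def2-SVP in the gas phase for the methylsulfonyl member, 19.0 kcal/mol, is higher than that for the pentafluorophenyl member, 17.8 kcal/mol. Next come the two groups with a substituent across the ring: the barrier in electronic energy above the separated molecules at ωB97M-V/def2-TZVP//B3LYP-D3(BJ)/def2-SVP in the gas phase for the 4-chlorophenyl member, 19.9 kcal/mol, and that for the 4-cyanophenyl member, 19.6 kcal/mol, are about the same. That leaves one group, with the cyano group one ring carbon removed, and for it the calculation finds a barrier of 19.6 kcal/mol in electronic energy above the separated molecules at ωB97M-V/def2-TZVP//B3LYP-D3(BJ)/def2-SVP in the gas phase for the 3-cyanophenyl member. Over all seven, the span is a range of 2.1 kcal/mol between the lowest and the highest value of the barrier in electronic energy above the separated molecules at ωB97M-V/def2-TZVP//B3LYP-D3(BJ)/def2-SVP in the gas phase in the series. Its companion figure is a range of 3.1 kcal/mol between the lowest and the highest value of the barrier in electronic energy above the separated molecules at B3LYP-D3(BJ)/def2-SVP in the gas phase in the series.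

Does the reaction energy change as well? For the chlorine pair, one value is a reaction energy for the 2-chlorophenyl member of -33.4 kcal/mol in electronic energy between the separate, relaxed molecules of the two sides at ωB97M-V/def2-TZVP//B3LYP-D3(BJ)/def2-SVP in the gas phase. Beside it stands a reaction energy for the 3-chlorophenyl member of -34.5 kcal/mol in electronic energy between the separate, relaxed molecules of the two sides at ωB97M-V/def2-TZVP//B3LYP-D3(BJ)/def2-SVP in the gas phase.

Now look inside the transition state. Bond orders are Wiberg bond orders in the IAO basis and charges are IAO charges, at B3LYP-D3(BJ)/def2-SVP. How far have the two new bonds come? The transition state is early in all seven members. For the chlorine group next to the ring carbon bearing N1, N1-C9 stands at 33% of its change in bond order at the transition state of the 2-chlorophenyl member, and N4-C8 stands at 37% of its change in bond order. For the sulfur-bound group, N1-C9 stands at 32% of its change in bond order at the transition state of the methylsulfonyl member, and N4-C8 stands at 35% of its change in bond order. The optimised structures of these two have N4-C8 at 2.12 Å at the transition state of the 2-chlorophenyl member and N4-C8 at 2.15 Å at the transition state of the methylsulfonyl member.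

What about the charge on the atom that carries the group? Here all seven can stand side by side: in rising order of the charge on N1 at the transition state: the methylsulfonyl member, -0.48 e; the 2-chlorophenyl member, -0.20 e, and the 3-cyanophenyl member, -0.20 e, and the pentafluorophenyl member, -0.20 e, and the 3-chlorophenyl member, -0.19 e, and the 4-chlorophenyl member, -0.19 e, and the 4-cyanophenyl member, -0.19 e, about the same. Elsewhere in the ring, the calculation places -0.14 e on N4 at the transition state of the methylsulfonyl member, -0.13 e on C9 and 0.06 e on C8. Beside these stand -0.17 e on N4 at the transition state of the 2-chlorophenyl member, -0.15 e on C9 and 0.06 e on C8.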